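A: Take `C/[N:9]=[C:1](C(F)F)/[CH:8]=[C:6](/C)[O:3][C:2](C)=O>>C[N:9](/[C:1](C(F)F)=[CH:8]\[C:6](C)=[O:3])[C:2](C)=O`. N9-C2 has to form and O3-C2 has to break.

B: Which atom holds C2 at each end?

A: On the left C2 hangs on O3, and O3 is joined to C6. On the right C2 hangs on N9, and O3 is bound to C6 alone. N9 then carries three carbon neighbours: its methyl group, C1 and C2. C2 keeps its own methyl group and its carbonyl oxygen on both sides.

B: And the skeleton between N9 and O3?

A: It runs through C1, C8 and C6. C1-C8 rises to a double bond. C6-O3 rises to a double bond. N9-C1 drops to a single bond. C8-C6 drops to a single bond. The difluoromethyl group stays on C1.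

A: As drawn, from left to right, this step is a 1,5-shift of an acyl group from oxygen to nitrogen.

B: Where do the structures of the path come from?

A: The saddle point and the minima on both sides were optimised at B3LYP-D3(BJ)/def2-SVP in the gas phase. Every other level is a single point on those geometries.

B: Then three things are open. How high is the barrier for carrying C2 from O3 to N9? What is the reaction energy? How far does each number differ from level to level?

A: Start with the geometry's own level. Unless something else is named, an energy here is an electronic energy at B3LYP-D3(BJ)/def2-SVP in the gas phase, and a barrier is counted from the reactant at its lowest located minimum. For the passage of C2, the calculation has a barrier of 7.1 kcal/mol in electronic energy above the reactant at its lowest located minimum at B3LYP-D3(BJ)/def2-SVP in the gas phase. The step as a whole comes with a reaction energy in electronic energy between the separate, relaxed molecules of the two sides at B3LYP-D3(BJ)/def2-SVP in the gas phase that comes to -12.7 kcal/mol.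

B: What does the next level give?

A: Here the computed step has a barrier of 7.9 kcal/mol in electronic energy above the reactant at its lowest located minimum at B3LYP/def2-SVP//B3LYP-D3(BJ)/def2-SVP in the gas phase. Beside it stands a reaction energy in electronic energy between the separate, relaxed molecules of the two sides at B3LYP/def2-SVP//B3LYP-D3(BJ)/def2-SVP in the gas phase that comes to -11.8 kcal/mol.

B: What does the dispersion term do to the barrier?

A: At B3LYP-D3(BJ)/def2-SVP, in electronic energy, the D3(BJ) dispersion term moves the barrier, counted from the reactant at its lowest located minimum, by 0.8 kcal/mol, which counts as about the same.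

B: And the remaining level?

A: For the passage of C2 the calculation now has a barrier of 5.3 kcal/mol in electronic energy above the reactant at its lowest located minimum at PBE0-D3(BJ)/def2-SVP//B3LYP-D3(BJ)/def2-SVP in the gas phase. The two sides of the step stand at a reaction energy in electronic energy between the separate, relaxed molecules of the two sides at PBE0-D3(BJ)/def2-SVP//B3LYP-D3(BJ)/def2-SVP in the gas phase that comes to -13.4 kcal/mol.

B: And the shift against the geometry's own level?

A: Set against B3LYP-D3(BJ)/def2-SVP, PBE0-D3(BJ)/def2-SVP//B3LYP-D3(BJ)/def2-SVP lowers the barrier, counted from the reactant at its lowest located minimum, by 1.7 kcal/mol, both in electronic energy in the gas phase.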